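How far along its path does the saddle point lie in this step: `CC(=O)[C:2]1=[CH:3][C@H:5]2[C:1](=O)[O:4][C@:6]1(C(F)(F)F)[CH:9]=[CH:7]2>>O=[C:1]=[O:4].CC(=O)[c:2]1[c:6](C(F)(F)F)[cH:9][cH:7][cH:5][cH:3]1`?

Two bonds have to break, C5-C1 and C6-O4, and no bond has to form between atoms that are still apart. The reactant, `CC(=O)C1=C[C@@H]2C=C[C@@]1(C(F)(F)F)OC2=O`, is a bicyclic molecule, and the products are carbon dioxide, `O=C=O`, and a benzene ring with two substituents, `CC(=O)c1ccccc1C(F)(F)F`.

As drawn, from left to right, this step is a retro-Diels-Alder loss of carbon dioxide from the bicyclic adduct of a 2-pyrone and an alkyne.

Now go through the reactant atom by atom. C5 and C6 are the two bridgeheads, and three bridges of two atoms each run between them: C3 and C2, C7 and C9, and C1 and O4. Any two of these bridges close a six-membered ring with the bridgeheads. The bridge of C1 and O4 is the one that leaves. C1 is bonded to C5 and to O4 and carries a carbonyl oxygen, and O4 is bonded to C6. With C5-C1 and C6-O4 broken, C1 keeps O4 and its carbonyl oxygen, and this unit is the carbon dioxide. O4-C1 rises to a double bond.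

The six carbons left behind are C2, C3, C5, C7, C9 and C6, and they stay in one ring, the benzene ring of the product. In the reactant that ring holds two double bonds, C3-C2 and C7-C9, and two saturated carbons, C5 and C6. In the product all six are ring carbons of the benzene ring, so C5-C7, C5-C3, C9-C6 and C6-C2 gain double-bond character, while C3-C2 and C7-C9 give up the plain double bond of the drawing.

What stands at the reacting atoms? C6, one end of a breaking bond, bears the trifluoromethyl group. C5, the other bridgehead, bears a hydrogen. So the two breaking bonds start from two different bridgeheads, and one runs from carbon to carbon, the other from carbon to oxygen. C2, next to C6, bears the acetyl group, attached through its carbonyl carbon. C3, C7 and C9 each carry a hydrogen. Both groups reach the product on the carbons that bore them, C6 and C2, which stay neighbours in the benzene ring.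

At B3LYP-D3(BJ)/def2-SVP in the gas phase: electronic energies, counted from the minimum at the reactant end of the path; a bond's progress is the share made of its change in Wiberg bond order between the path's two ends.

The barrier comes to 15.2 kcal/mol, the reaction energy to -53.6 kcal/mol.

The saddle point in numbers: C5-C1 1.77 Å (bond order 0.61) and C6-O4 1.91 Å (bond order 0.45).

There the two breaking bonds have come 40% of their way on the mean; in its class, 372 steps computed alike, the median is 39% and eight of ten lie between 36% and 41%: this step lies at the upper edge of that span, within a point of its end.

These steps split at their median reaction energy, -53.4 kcal/mol: the more downhill half has its saddle points at a median of 39%, the other half at 39%: within a point of each other: in this class the two halves do not part; this step is of the more downhill half.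

Its class beside two others computed alike, in the order of their median reaction energies; each gives that median and the median of how far the bonds have come at the saddle points: this step's own class, 372 steps: -53.4 kcal/mol, 39%; 176 steps of the kind a 6 pi electrocyclic ring closure: -22.7 kcal/mol, 40%; 189 steps of the kind a loss of dihydrogen from a five-membered ring (a 1,4-elimination across the ring): +10.5 kcal/mol, 47%.

Of every 100 steps of this step's class 0 have the bond in C5-C1's place further along at the saddle point, 83 the one in C6-O4's place, and in 17 the two are level or no call can be made; for this step no call can be made.

In this step's class the bonds have come within 3 points of the class's median in eight of ten or more of the steps: so much to allow for on a next step of the class.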